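How high is the barrier of this step, `FC(F)[CH2:5][OH:7].C[C:4](CC(F)F)=[O:9]>>FC(F)[CH:5]=[O:7].C[C@H:4](CC(F)F)[OH:9]`, and how far does that number differ from one level of theory to another?

Let us start with the bonds. H5-C4 and H7-O9 have to form, while H5-C5 and O7-H7 have to break. H5 leaves C5 for C4, and H7 leaves O7 for O9. C5-O7 rises to a double bond, and C4-O9 drops to a single bond. As drawn, from left to right, this step is an uncatalysed transfer of two hydrogens from an alcohol to a carbonyl group.

Your question needs structures to stand on. The saddle point and the minima on both sides were optimised at B3LYP-D3(BJ)/def2-SVP, and every other level here is a single point on those structures. That leaves three questions to carry along. What does going from the geometry's own level to each of the others do to the barrier? How high is the barrier at each level? And what is the energy between the two sides? Unless something else is named, an energy here is an electronic energy at B3LYP-D3(BJ)/def2-SVP in the gas phase and a barrier is counted from the separated molecules.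

Take the shifts one at a time, beginning with the level whose name differs from the reference in its basis set alone. With B3LYP-D3(BJ)/def2-SVP as the reference, B3LYP-D3(BJ)/def2-TZVP//B3LYP-D3(BJ)/def2-SVP gives a barrier, counted from the separated molecules, that is 7.8 kcal/mol higher, in electronic energy in the gas phase. The next level has another functional and another basis set in its name. With B3LYP-D3(BJ)/def2-SVP as the reference, M06-2X/6-311+G(d,p)//B3LYP-D3(BJ)/def2-SVP gives a barrier, counted from the separated molecules, that is 9.9 kcal/mol higher, in electronic energy in the gas phase. The last one pairs a third functional with the basis set of the first level we took. With B3LYP-D3(BJ)/def2-SVP as the reference, ωB97M-V/def2-TZVP//B3LYP-D3(BJ)/def2-SVP gives a barrier, counted from the separated molecules, that is 11.1 kcal/mol higher, in electronic energy in the gas phase.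

Now for the heights themselves, in the same order. The calculation starts from a barrier of 22.4 kcal/mol above the separated molecules, in electronic energy at B3LYP-D3(BJ)/def2-SVP in the gas phase. Next stands a barrier of 30.2 kcal/mol above the separated molecules, in electronic energy at B3LYP-D3(BJ)/def2-TZVP//B3LYP-D3(BJ)/def2-SVP in the gas phase. Then comes a barrier of 32.3 kcal/mol above the separated molecules, in electronic energy at M06-2X/6-311+G(d,p)//B3LYP-D3(BJ)/def2-SVP in the gas phase. The last entry is a barrier of 33.5 kcal/mol above the separated molecules, in electronic energy at ωB97M-V/def2-TZVP//B3LYP-D3(BJ)/def2-SVP in the gas phase.

One question remains, and it concerns the two ends of the step. Again in the same order, the calculation has a 10.4 kcal/mol reaction energy between the separate, relaxed molecules of the two sides, in electronic energy at B3LYP-D3(BJ)/def2-SVP in the gas phase. Next stands a 10.5 kcal/mol reaction energy between the separate, relaxed molecules of the two sides, in electronic energy at B3LYP-D3(BJ)/def2-TZVP//B3LYP-D3(BJ)/def2-SVP in the gas phase. Then comes a 10.5 kcal/mol reaction energy between the separate, relaxed molecules of the two sides, in electronic energy at M06-2X/6-311+G(d,p)//B3LYP-D3(BJ)/def2-SVP in the gas phase. The last entry is a 10.1 kcal/mol reaction energy between the separate, relaxed molecules of the two sides, in electronic energy at ωB97M-V/def2-TZVP//B3LYP-D3(BJ)/def2-SVP in the gas phase.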